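Exam question: what barrier does the step `CC(=O)[N:1]=[S@:7](c1ccc(Cl)cc1)[CH2:2][C:4](C)=[CH2:5]>>CC(=O)[N:1]([CH2:5][C:4](C)=[CH2:2])[S:7]c1ccc(Cl)cc1` have at each of two levels of theory, how does it stand among the steps of its class, and what allowance does that give for a next step of the class?

The bond to be made is C5-N1 and the bond to be broken is C2-S7. As drawn, from left to right, this step is a [2,3] rearrangement of an allyl sulfilimine to an N-allyl sulfenamide.

The reactant is a neutral sulfilimine in which S7 carries three groups: a double bond to N1, a phenyl ring with chlorine para to the sulfur, and the allyl unit, attached through its methylene carbon C2. S7 is drawn with a defined configuration. N1 carries an acetyl group and no hydrogen. The allyl unit runs from C2 through C4 to C5: C4 is its middle carbon and bears a methyl group, and C5 is a terminal methylene, double-bonded to C4. The nitrogen therefore has to bind the opposite end of the allyl unit from the carbon that leaves sulfur. C5-C4 drops to a single bond and C4-C2 rises to a double bond. In the product, N1 is an amide-type nitrogen with three single-bonded neighbours, the new one being the methylene C5. C2 is now the terminal methylene of the alkene. S7 has lost its allyl substituent, its link to nitrogen is drawn single, and it is two-coordinate with no stereocentre.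

Electronic energies in the gas phase, barriers from the reactant at its lowest located minimum; both levels on geometries from B3LYP-D3(BJ)/def2-SVP. +3.0 kcal/mol: by so much this step's barrier moves from B3LYP-D3(BJ)/def2-SVP, 12.9 kcal/mol, to B3LYP-D3(BJ)/def2-TZVP, 15.9 kcal/mol. The class's own record, 70 steps computed alike: a median move of +3.6 kcal/mol, eight of ten from +2.7 kcal/mol to +4.5 kcal/mol: this step lies inside that span. For a next step computed alike expect the barrier at B3LYP-D3(BJ)/def2-TZVP within 0.9 kcal/mol of its barrier at B3LYP-D3(BJ)/def2-SVP plus the class's median: eight of ten or more of the counted steps lay inside. This step's own barriers, 12.9 kcal/mol at B3LYP-D3(BJ)/def2-SVP and 15.9 kcal/mol at B3LYP-D3(BJ)/def2-TZVP, differ by 3.0 kcal/mol; once the median is added the distance is 0.6 kcal/mol (the sum: 16.5 kcal/mol): within the allowance. This step is itself among the 70 steps counted. On the same geometries the more reliable ωB97M-V/def2-TZVP gives this step a barrier of 23.3 kcal/mol.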